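Start with me at the reactant end of the path, before any bond has started to change. You have the reaction in front of you: `O=[C:1]([CH:3]=[N+:4]=[N-:5])[CH2:6]Cc1ccccc1Cl>>[N:5]#[N:4].O=[C:1]=[CH:3][CH2:6]Cc1ccccc1Cl`. The step drawn here, read from left to right, is a Wolff rearrangement.

What molecule do you start from? It is a diazo ketone, neutral overall, with a formal plus charge on N4 and a formal minus charge on N5. C1 is the carbonyl carbon: it carries the oxygen by a double bond and has two carbon neighbours, C3 and C6. C3 is the diazo carbon: it carries one hydrogen and is bonded to C1 and to N4. N4 is bonded in turn to the terminal N5. C6 is a methylene carbon. It bears a second, unlabelled methylene group, and that group is attached to a benzene ring with a chlorine on the ring carbon adjacent to the point of attachment.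

What do you find at the other end? Two molecules. One is dinitrogen, made of N4 and N5. The other is a ketene: the oxygen on C1, C1 doubly bonded to C3, and C3 carrying its hydrogen and C6.

Which bonds change? Compare the two ends atom by atom. In the reactant C6 is bonded to C1; in the ketene it is bonded to C3. So C6-C3 forms and C6-C1 breaks: C6 changes its partner and takes its chain with it. C3-N4 breaks, and that frees the two nitrogens as one molecule. This makes one bond formed and two broken. Two further bonds change in order. C1-C3, drawn single in the reactant, rises to a double bond. N4-N5, drawn double in the reactant, is drawn triple in dinitrogen.

Which atoms are you watching, then? Five of them: C1, C3, C6, N4 and N5. The oxygen keeps its double bond to C1, the hydrogen stays on C3, and the second methylene group stays on C6. The benzene ring and its chlorine come through the step as drawn in the reactant.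

Counted from the minimum at the reactant end of the path, the energies are electronic, at B3LYP-D3(BJ)/def2-SVP in the gas phase; how far a bond has come is measured by the share made of its change in Wiberg bond order from end to end of the path. The barrier comes to 43.8 kcal/mol, the reaction energy to -22.8 kcal/mol. The saddle point in numbers: C6-C3 2.22 Å (bond order 0.17), C6-C1 1.59 Å (bond order 0.80) and C3-N4 2.17 Å (bond order 0.23). The 90 steps of its class, computed alike, have a median of 40% for how far the three forming and breaking bonds have come at the saddle point, and eight of ten lie between 39% and 41%; here it is 39% on the mean: this step lies at the lower edge of that span, within a point of its end. These steps split at their median reaction energy, -23.2 kcal/mol: the more downhill half has its saddle points at a median of 40%, the other half at 40%: within a point of each other: in this class the two halves do not part; this step is of the less downhill half. Three classes computed alike, in the order of their median reaction energies, each with that median and with the median of how far the bonds have come at its saddle points: a 1,3-dipolar cycloaddition of a nitrile ylide to an alkyne, 46 steps: -91.5 kcal/mol, 16%; this step's class, 90 steps: -23.2 kcal/mol, 40%; a loss of carbon dioxide from a 1,3,4-oxathiazol-2-one to a nitrile sulfide, 44 steps: +8.6 kcal/mol, 62%. A next step of this step's class has one point to allow for around the class's median: eight of ten or more of its steps keep within that. On the same geometries the more reliable ωB97M-V/def2-TZVP gives this step a barrier of 33.7 kcal/mol and a reaction energy of -33.2 kcal/mol. At ωB97M-V/def2-TZVP the median reaction energy for this step's class would be about -33 kcal/mol in place of -23.2 kcal/mol. At ωB97M-V/def2-TZVP the median reaction energy for the loss of carbon dioxide from a 1,3,4-oxathiazol-2-one to a nitrile sulfide would be about +18 kcal/mol in place of +8.6 kcal/mol.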